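The forecaster's first thought, looking at `C[CH:1]([NH2:4])[CH:8](O)[N:9]=O`, would be that this is a four-centre fragmentation. Let us draw what it saw. C1 carries a methyl group and the amino nitrogen N4. Its neighbour C8 carries a hydroxyl group and the nitroso nitrogen N9. On the product side we have the enol `C/[CH:1]=[CH:8]/O` and the small fragment `O=[N:9][NH2:4]`. Reading the two sides against each other, C1-N4 breaks, C8-N9 breaks, and N4-N9 forms. The carbon-carbon bond C8-C1 rises to a double bond. The four atoms C1, C8, N9 and N4 make up the ring of reacting atoms.

Now the reasoning from the structures alone. The forecaster reasoned that a four-centre process of this kind should be unfavourable in orbital terms. It expected two features to soften that. The forecaster thought the nitroso nitrogen would act as an electrophile and the amino nitrogen as a nucleophile, so that the new nitrogen-nitrogen bond could begin as a polar interaction. It also expected the hydroxyl group to help expel the nitroso group, and it expected the methyl group to steady positive character on its carbon. Against this, the forecaster argued that giving up two carbon-nitrogen bonds for one weak nitrogen-nitrogen bond should be costly. From that balance it guessed its barrier.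

For the geometry, the forecaster inferred from the polar character that the nitrogen-nitrogen contact should already look like a stretched bond at the saddle point. It expected the bond from C8 to the nitroso nitrogen to be stretched there but still present. With the new bond well formed and the old ones only partly gone, the forecaster judged that the transition state should be central.

That is the forecast on the left of the board. On the right we put what the calculation has, one item at a time, beginning with geometry. We start with the new bond across the ring. The optimised saddle point has N4-N9 at 1.71 Å at the transition state, on the way to N4-N9 at 1.31 Å at the product end of the path. On that distance, the blind forecast of 1.80 Å for N4-N9 at the transition state is 0.09 Å longer than the calculated value and counts as a hit.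

Next we go to the nitroso side of the ring. This bond starts as C8-N9 at 1.50 Å at the reactant end of the path, and the saddle point shows C8-N9 at 1.98 Å at the transition state. The forecast of 2.00 Å for C8-N9 is 0.02 Å longer than the calculated value and counts as a hit.

The amino side is the remaining ring bond that is given up. Here we find C1-N4 at 1.46 Å at the reactant end of the path and then C1-N4 at 2.04 Å at the transition state. Setting the two carbon-nitrogen distances side by side, C1-N4 at the transition state, 2.04 Å, is longer than C8-N9, 1.98 Å.

Lengths tell us where the atoms are; for how much bonding is left we need another measure. A word on terms: by bond order is meant the Wiberg bond order in the IAO basis, by charge the IAO charge, at B3LYP-D3(BJ)/def2-SVP. Around the ring we then read N4-N9 with a bond order of 0.78 at the transition state, C8-N9 with a bond order of 0.45 and C1-N4 with a bond order of 0.36. The carbon-carbon edge appears as C8-C1 with a bond order of 1.26. As for the course of the path, the path runs in one stage. Expressed as progress, on average the three forming and breaking bonds stand at 58% of their change in bond order at the transition state. Where along the path the saddle point lies is then our question, and the blind forecast that the transition state would be central holds: this is a central transition state.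

What remains on the board is the height of the climb. Before we write an energy we fix the convention: the level is ωB97M-V/def2-TZVP//B3LYP-D3(BJ)/def2-SVP in the gas phase and the energies are given in electronic energy, unless something else is named; a barrier is counted from the minimum at the reactant end of the path. Across the whole step we have a 9.8 kcal/mol reaction energy in electronic energy between the minima at the two ends of the path at ωB97M-V/def2-TZVP//B3LYP-D3(BJ)/def2-SVP in the gas phase. For the four-membered saddle point itself the calculation gives a barrier in electronic energy above the minimum at the reactant end of the path at ωB97M-V/def2-TZVP//B3LYP-D3(BJ)/def2-SVP in the gas phase that comes to 70.6 kcal/mol. Against that figure, the blind forecast of 50.0 kcal/mol for the barrier in electronic energy above the minimum at the reactant end of the path at ωB97M-V/def2-TZVP//B3LYP-D3(BJ)/def2-SVP in the gas phase lies 20.6 kcal/mol under the calculated value.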